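Both reactants, `CCC[C:4]1=[C:9](OC)[CH2:7][O:6][C:3](=O)[CH2:5]1` and `CO[C:9]1=[C:4](F)[CH2:5][C:3](=O)[O:6][CH2:7]1`, are six-membered cyclic esters with one carbon-carbon double bond in the ring. That double bond joins C4 and C9. C9 bears a methoxy group in both molecules. C4 bears a propyl group in one member and a fluorine atom in the other, and this is the one change between them. The reaction is `CCC[C:4]1=[C:9](OC)[CH2:7][O:6][C:3](=O)[CH2:5]1>>CCC[C:4]([C:9](OC)=[CH2:7])=[CH2:5].O=[C:3]=[O:6]` for the propyl member and `CO[C:9]1=[C:4](F)[CH2:5][C:3](=O)[O:6][CH2:7]1>>CO[C:9]([C:4](F)=[CH2:5])=[CH2:7].O=[C:3]=[O:6]` for the fluoro member. C5-C3 breaks and C7-O6 breaks. O6-C3 rises to a double bond, C5-C4 rises to a double bond, C9-C7 rises to a double bond and C4-C9 drops to a single bond. C5 and C7 become the methylene ends of a diene, and C3 leaves with O6 and its carbonyl oxygen as carbon dioxide. The varied group therefore sits directly on a reacting atom: C4 belongs to both C5-C4 and C4-C9, and its neighbour C5 loses the bond to C3.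

How high is the barrier for each member, and what does the change on C4 do to it? For the numbers, what follows is electronic energy at ωB97M-V/def2-TZVP on geometries from B3LYP-D3(BJ)/def2-SVP in the gas phase wherever nothing else is named, with each barrier counted from the reactant at its lowest located minimum. In the calculation, going from the fluoro member to the propyl member lowers the barrier in electronic energy above the reactant at its lowest located minimum at ωB97M-V/def2-TZVP//B3LYP-D3(BJ)/def2-SVP in the gas phase by 2.1 kcal/mol, from 44.3 kcal/mol to 42.2 kcal/mol.

Now the transition state of each member, beginning with the two bonds that break. For the progress of these bonds, bond orders are Wiberg bond orders in the IAO basis, at B3LYP-D3(BJ)/def2-SVP. C5-C3 starts at C5, the neighbour of C4. C7-O6 starts at C7, the neighbour of C9. Which of the two has come further in the propyl member? At the transition state of the propyl member, C7-O6 is further along than C5-C3. And in the fluoro member? At the transition state of the fluoro member, C5-C3 is less advanced than C7-O6. Where on the path do the two saddle points stand? The transition state is central in both members. Turning to geometry and progress, the two members are about the same in the C5-C3 distance, the C7-O6 distance, the mean share of their change in bond order that the two breaking bonds have made and the synchronicity, all at the transition state.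

Where does each step end, once the diene and carbon dioxide have separated? The reaction energy in electronic energy between the separate, relaxed molecules of the two sides at ωB97M-V/def2-TZVP//B3LYP-D3(BJ)/def2-SVP in the gas phase for the propyl member, -2.3 kcal/mol, is higher than that for the fluoro member, -5.3 kcal/mol. A second pair of barriers stands beside the first: the barrier in electronic energy above the reactant at its lowest located minimum at B3LYP-D3(BJ)/def2-SVP in the gas phase for the propyl member, 36.3 kcal/mol, is lower than that for the fluoro member, 39.8 kcal/mol.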